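`FC(F)(F)c1cccc(/[N:8]=[CH:7]/[CH:2]=[CH:3]\[CH3:4])c1`

Which bond is made and which is broken, H4-N8 or H4-C4? Read it off `FC(F)(F)c1cccc(/[N:8]=[CH:7]/[CH:2]=[CH:3]\[CH3:4])c1>>FC(F)(F)c1cccc([NH:8]/[CH:7]=[CH:2]\[CH:3]=[CH2:4])c1`. The step drawn here, read from left to right, is a [1,5] sigmatropic shift of hydrogen from a methyl group, cis to the imine carbon and facing the lone pair of nitrogen, to the nitrogen of a 1-azadiene, giving a dienamine.

So H4-N8 is the bond to make and H4-C4 the bond to break, and you can check that against the left-hand structure. What is the reactant? It is a conjugated imine with a chain of five heavy atoms, running N8, C7, C2, C3, C4. N8 is doubly bonded to C7 and bears no hydrogen at all. Its other substituent is a benzene ring, and that ring carries a trifluoromethyl group meta to N8. C7 bears one hydrogen and is joined by a single bond to C2. C2 and C3 share a double bond and bear one hydrogen each. C3 carries the methyl carbon C4, which holds H4 and two further hydrogens.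

What has to happen along the chain once H4 ends up on nitrogen? Look at the right-hand structure. C7-N8 drops to a single bond, and C3-C2 drops to a single bond. C2-C7 rises to a double bond, and C4-C3 rises to a double bond. And what does each end of the chain bear now? N8 is an amine nitrogen holding the former H4, C7 and the aryl ring. C4 is a methylene end with two hydrogens. Across the new C2-C7 double bond, N8 and C3 stand cis.

One level throughout, B3LYP-D3(BJ)/def2-SVP, geometries and harmonic frequencies included; 298.15 K, an ideal gas at 1 atm; in this class one molecule passes through the saddle point; each barrier is taken from the reactant at its lowest located minimum. A Gibbs free energy of activation adds to the electronic barrier the changes in zero-point energy, thermal enthalpy and, times minus the temperature, entropy. This step shows 25.2 kcal/mol as electronic barrier and 23.8 kcal/mol in free energy, hence a correction of -1.4 kcal/mol. The corrections of 193 counted steps of the class have a median of -1.8 kcal/mol; four fifths lie from -2.2 kcal/mol to -1.2 kcal/mol; the step told here lies inside that range. Expect a further step's barrier in free energy to be its electronic barrier less 1.8 kcal/mol, with a margin of 0.6 kcal/mol, as in at least four of five counted steps of the class. Tried on this step: 25.2 kcal/mol with 1.8 kcal/mol taken off comes to 23.4 kcal/mol; the calculation gives 23.8 kcal/mol: 0.4 kcal/mol off, inside the margin.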